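`Fc1ccccc1[C:5](=[O:8])/[CH:2]=[C:6](/C(F)(F)F)[O:1][SiH3:3]`

Trust nothing that the drawing has not earned, and start at the reactant end of the path, with the silyl group on O1. The reaction as drawn is `Fc1ccccc1[C:5](=[O:8])/[CH:2]=[C:6](/C(F)(F)F)[O:1][SiH3:3]>>Fc1ccccc1/[C:5]([O:8][SiH3:3])=[CH:2]/[C:6](C(F)(F)F)=[O:1]`. Read the left side atom by atom. Si3 carries three hydrogens and one oxygen, O1. O1 is bonded to C6, and C6 also bears the trifluoromethyl group. C6 is joined by a double bond to C2, and C2 is joined by a single bond to C5. C5 bears the fluorophenyl ring and is double-bonded to O8. The right side has the same skeleton with the silyl group on O8, so the trifluoromethyl group now stands on a carbonyl carbon, C6, and the fluorophenyl ring on the enol carbon, C5.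

As drawn, from left to right, this step is a 1,5-shift of a silyl group between the two oxygens of a silyl enol ether of a 1,3-dicarbonyl compound.

What must change can be read from the two sides. O8-Si3 forms and O1-Si3 breaks. C5-C2 rises to a double bond and C6-O1 rises to a double bond. O8-C5 drops to a single bond and C2-C6 drops to a single bond. The drawing leaves open what this exchange costs, and where along the way Si3 stands between its two oxygens.

A sceptic wants the terms fixed: what follows is electronic energy at B3LYP-D3(BJ)/def2-SVP in the gas phase wherever nothing else is named, with each barrier counted from the minimum at the reactant end of the path. The bonds get terms of their own: charges are IAO charges and bond orders are Wiberg bond orders in the IAO basis.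

Take Si3 at the midpoint of the stretch: how far is it from O8, and how far from O1? At 50% of the stretch of the path in which the bonds change the electronic energy at B3LYP-D3(BJ)/def2-SVP in the gas phase is 6.0 kcal/mol above the minimum at the reactant end of the path, with O8-Si3 at 1.92 Å (bond order 0.45), O1-Si3 at 1.89 Å (0.48).

Where, then, is the transition state? The transition state lies at 52% of the stretch of the path in which the bonds change.

And how much of the change in O8-Si3 and O1-Si3 has been made there, counted over both bonds? The two forming and breaking bonds have made 50% of their change in bond order at the transition state, on average: by that measure (under 40% early, over 60% late) it is central; where it lies on the way, in per cent of the stretch, is another measure.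

The path has a single stage.

How high is that saddle point? The calculation finds a barrier of 6.1 kcal/mol in electronic energy above the minimum at the reactant end of the path at B3LYP-D3(BJ)/def2-SVP in the gas phase. Beside it stands a barrier of 6.7 kcal/mol in electronic energy above the minimum at the reactant end of the path at ωB97M-V/def2-TZVP//B3LYP-D3(BJ)/def2-SVP in the gas phase.

How much of O1-Si3 is left toward the close of the stretch, and what has become of O8-Si3? At 98% of the stretch of the path in which the bonds change the electronic energy at B3LYP-D3(BJ)/def2-SVP in the gas phase is 1.2 kcal/mol above the minimum at the reactant end of the path, with O8-Si3 at 1.74 Å (bond order 0.67), O1-Si3 at 2.34 Å (0.16). The step as a whole comes with a reaction energy in electronic energy between the minima at the two ends of the path at B3LYP-D3(BJ)/def2-SVP in the gas phase that comes to 0.9 kcal/mol.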